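`CN(C)C(=O)C[C@:9]1([N:4](C)C)[N:8]=[N:5]1`

The ring carbon C9 of the reactant carries a dimethylamino group through N4 and a methylene carbon, and that methylene carbon links C9 to the carbonyl carbon of a dimethylamide group. The step is drawn as `CN(C)C(=O)C[C@:9]1([N:4](C)C)[N:8]=[N:5]1>>CN(C)C(=O)C[C:9][N:4](C)C.[N:8]#[N:5]`. The step drawn here, read from left to right, is a loss of dinitrogen from a diazirine to a carbene. In the reactant `CN(C)C(=O)C[C:9]1([N:4](C)C)[N:8]=[N:5]1`, C9, N8 and N5 make up a three-membered ring. N8 and N5 are joined to each other by a double bond, and each is also singly bonded to C9, so neither nitrogen bears a substituent or a hydrogen. C9 has four neighbours, N8, N5, N4 and the methylene carbon, and it bears no hydrogen. N4 has three neighbours: C9 and two methyl carbons. The methylene carbon bears two hydrogens, and the carbonyl carbon beyond it bears the oxygen and a second dimethylamino nitrogen, which carries no label. None of the three drawn structures has a formal charge. The two bonds that break are C9-N8 and C9-N5, the two ring bonds at C9, and no bond forms as drawn. The ring is open in the products, and one molecule has become two. N8 and N5 make up dinitrogen, `N#N`, in which the link between them is drawn as a triple bond. C9 in `C[N:4](C)[C:9]CC(=O)N(C)C` now bears two substituents, N4 with its two methyl groups and the methylene carbon. The drawing shows the dimethylamide end of the chain unchanged. Both barriers count from the reactant at its lowest located minimum, at B3LYP-D3(BJ)/def2-SVP in the gas phase, with geometries and harmonic frequencies of that level; in this class one molecule passes through the saddle point. Zero-point energy is what a molecule's vibrations keep at absolute zero; a barrier takes in its change from starting point to saddle point. This reaction's barrier: 16.3 kcal/mol in electronic energy, 14.5 kcal/mol with zero-point energy; the correction is -1.8 kcal/mol. 53 reactions counted for the class: a median correction of -2.0 kcal/mol, four in five between -2.4 kcal/mol and -1.7 kcal/mol. Among these reactions a correction of -2.0 kcal/mol brought the electronic barrier to the one with zero-point energy, within a margin of 0.4 kcal/mol, in at least four cases in five. Here: 14.3 kcal/mol with the median correction, 14.5 kcal/mol by the calculation: 0.2 kcal/mol apart, inside the margin.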